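`[CH2:3]=[NH+:4][CH2-:7].COc1ccc([C:2]#[CH:9])cc1`

Question: what does replacing the 4-methoxyphenyl group on C2 by a 3-pyridyl group do to the barrier and to the transition state of this ring closure?

Both reactions share the three-atom unit `[CH2:3]=[NH+:4][CH2-:7]`, with C3, N4 and C7 in a row, and both share a terminal triple bond between C2 and C9, with a hydrogen on C9. The reaction of the 4-methoxyphenyl member is drawn as `[CH2:3]=[NH+:4][CH2-:7].COc1ccc([C:2]#[CH:9])cc1>>COc1ccc([C:2]2=[CH:9][CH2:3][NH:4][CH2:7]2)cc1`. Two bonds form, C3-C9 and C7-C2, and a five-membered ring closes through C2, C9, C3, N4 and C7. C3-N4 drops to a single bond. C2 and C9 stay joined, by a double bond in the product.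

The one change is the group on C2. The 3-pyridyl member starts from `[CH:9]#[C:2]c1cccnc1` and the 4-methoxyphenyl member from `[CH:9]#[C:2]c1ccc(OC)cc1`. C2 is itself a reacting atom: it receives the new bond C7-C2. The group therefore sits directly on an atom that gains a bond, and C9 is the neighbouring atom. Three questions are open. What happens to the barrier? What happens at the bond forming on C2? Where does the step end?

Here the level is ωB97M-V/def2-TZVP//B3LYP-D3(BJ)/def2-SVP in the gas phase, energies are told in electronic energy and a barrier is measured from the separated molecules, save where something else is named. In the calculation, from the 4-methoxyphenyl member to the 3-pyridyl member the barrier in electronic energy above the separated molecules at ωB97M-V/def2-TZVP//B3LYP-D3(BJ)/def2-SVP in the gas phase goes down by 1.7 kcal/mol, from 2.2 kcal/mol to 0.5 kcal/mol.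

Now the transition state of each member, starting at the atom that carries the group. The bond to look at there is C7-C2. In the optimised structures, C7-C2 at the transition state of the 3-pyridyl member, 2.65 Å, is longer than that bond at the transition state of the 4-methoxyphenyl member, 2.60 Å.

How does C3-C9, at the other end of the triple bond, stand beside it in each member? For the pair of forming bonds, C7-C2 at the transition state of the 4-methoxyphenyl member, 2.60 Å, is longer than C3-C9, 2.43 Å, and C7-C2 at the transition state of the 3-pyridyl member, 2.65 Å, is longer than C3-C9, 2.44 Å.

How far have the two forming bonds come, and how evenly? Bond orders are Wiberg bond orders in the IAO basis, at B3LYP-D3(BJ)/def2-SVP. The calculation finds that the two members are about the same in the C3-C9 distance, the mean share of their change in bond order that the two forming bonds have made and the synchronicity, all at the transition state, and the transition state is early in both members.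

Where does the step end? For the closed ring, the reaction energy in electronic energy between the separate, relaxed molecules of the two sides at ωB97M-V/def2-TZVP//B3LYP-D3(BJ)/def2-SVP in the gas phase for the 4-methoxyphenyl member, -87.0 kcal/mol, and that for the 3-pyridyl member, -87.7 kcal/mol, are about the same.

A second view of the barriers comes from the energies of the geometry optimisation: the barrier in electronic energy above the separated molecules at B3LYP-D3(BJ)/def2-SVP in the gas phase for the 4-methoxyphenyl member, -0.1 kcal/mol, is higher than that for the 3-pyridyl member, -2.3 kcal/mol.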